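`N#C[C:9]1=[CH:2]C[CH:5]=[CH:8]1.CCOC(=O)[C:4]#[CH:3]`

The cyano group sits on C9 of the five-membered ring and the ester group on C4 of the alkyne in the step `N#C[C:9]1=[CH:2]C[CH:5]=[CH:8]1.CCOC(=O)[C:4]#[CH:3]>>CCOC(=O)[C:4]1=[CH:3][C@@H:5]2C[C@H:2]1[C:9](C#N)=[CH:8]2`. C9 is double-bonded to C2 and singly bonded to C8, which is double-bonded to C5. C2 and C5 are joined through the methylene carbon, which bears neither group. C3 carries a hydrogen. The new bonds C2-C4 and C5-C3 place the ester-bearing carbon next to C2, the ring neighbour of C9.

The step drawn here, read from left to right, is a Diels-Alder reaction with an alkyne as the dienophile. Turning an acyl group about its bond to the alkyne carbon can give more than one saddle point, and only one of them is given here, so its barrier is not shown to be the lowest; in a check of twelve reactions of ester and ketone alkynes (b3lyp-d3bj with def2-svp, three starts each, one group turned) two or three were found, the next about as high as the lowest on ten.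

The forecaster reasoned that the ester group should lower the empty orbital of the alkyne and assist the addition. It reasoned that the cyano group would leave the diene electron-poor too, so that the two partners would be mismatched and the barrier would stand above that of unsubstituted cyclopentadiene. The forecaster thought that the fixed shape of the ring would keep the diene reactive despite this. The forecaster expected a clearly downhill reaction, since turning two pi bonds into two sigma bonds should be a gain. It reasoned that the bridged framework would offset part of that gain, and that the energy released would be less than for an alkene dienophile or an acyclic diene, though the comparison with an alkene is mistaken, as an alkyne dienophile usually releases more energy.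

Here the level is ωB97M-V/def2-TZVP//B3LYP-D3(BJ)/def2-SVP in the gas phase, energies are told in electronic energy and a barrier is measured from the separated molecules, save where something else is named. The calculation gives a barrier of 14.8 kcal/mol in electronic energy above the separated molecules at ωB97M-V/def2-TZVP//B3LYP-D3(BJ)/def2-SVP in the gas phase. On the height of this saddle point, the blind forecast of 21.0 kcal/mol for the barrier in electronic energy above the separated molecules at ωB97M-V/def2-TZVP//B3LYP-D3(BJ)/def2-SVP in the gas phase was 6.2 kcal/mol too high.

Zero-point energy is the vibrational energy that a molecule retains even at absolute zero. With that term included, the saddle point stands at a barrier of 16.2 kcal/mol in electronic energy with zero-point energy above the separated molecules at ωB97M-V/def2-TZVP//B3LYP-D3(BJ)/def2-SVP in the gas phase. Passing to enthalpy, the step has a barrier of 15.7 kcal/mol in enthalpy above the separated molecules at ωB97M-V/def2-TZVP//B3LYP-D3(BJ)/def2-SVP in the gas phase. Free energy brings a barrier of 29.1 kcal/mol in free energy (harmonic, 1 atm) above the separated molecules at ωB97M-V/def2-TZVP//B3LYP-D3(BJ)/def2-SVP in the gas phase. The treatment of the low modes then comes in, with a barrier of 30.0 kcal/mol in free energy (low modes after Grimme, 1 atm) above the separated molecules at ωB97M-V/def2-TZVP//B3LYP-D3(BJ)/def2-SVP in the gas phase. A change of standard state completes the series, with a barrier of 27.2 kcal/mol in free energy (harmonic, 1 M) above the separated molecules at ωB97M-V/def2-TZVP//B3LYP-D3(BJ)/def2-SVP in the gas phase and a barrier of 28.1 kcal/mol in free energy (low modes after Grimme, 1 M) above the separated molecules at ωB97M-V/def2-TZVP//B3LYP-D3(BJ)/def2-SVP in the gas phase.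

The level of theory is the next thing to vary, on unchanged geometries. The barrier in electronic energy above the separated molecules in the gas phase, always with the saddle point and the minima on both sides as optimised at B3LYP-D3(BJ)/def2-SVP, comes to 9.3 kcal/mol at B3LYP-D3(BJ)/def2-SVP, 13.0 kcal/mol at B3LYP-D3(BJ)/def2-TZVP, 9.6 kcal/mol at PBE0-D3(BJ)/def2-TZVP and 14.8 kcal/mol at ωB97M-V/def2-TZVP. Set against the level of the geometry itself, in electronic energy in the gas phase, the change from B3LYP-D3(BJ)/def2-SVP to B3LYP-D3(BJ)/def2-TZVP//B3LYP-D3(BJ)/def2-SVP raises the barrier, counted from the separated molecules, by 3.7 kcal/mol. For the remaining comparison, in electronic energy in the gas phase, the change from B3LYP-D3(BJ)/def2-SVP to PBE0-D3(BJ)/def2-TZVP//B3LYP-D3(BJ)/def2-SVP moves the barrier, counted from the separated molecules, by 0.3 kcal/mol: the two values count as about the same.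

Continuum models of two solvents come last. For acetonitrile, going from the gas phase to a conductor-like polarizable continuum model of acetonitrile at B3LYP-D3(BJ)/def2-SVP, in electronic energy, raises the barrier, counted from the separated molecules, by 1.2 kcal/mol, and going from the gas phase to the SMD (solvation model based on density) continuum model of acetonitrile at B3LYP-D3(BJ)/def2-SVP, in electronic energy, raises the barrier, counted from the separated molecules, by 1.3 kcal/mol. For toluene, going from the gas phase to a conductor-like polarizable continuum model of toluene at B3LYP-D3(BJ)/def2-SVP, in electronic energy, moves the barrier, counted from the separated molecules, by 0.7 kcal/mol: the two values count as about the same, and going from the gas phase to the SMD (solvation model based on density) continuum model of toluene at B3LYP-D3(BJ)/def2-SVP, in electronic energy, raises the barrier, counted from the separated molecules, by 1.4 kcal/mol.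

The step leads to a reaction energy that comes to -37.1 kcal/mol in electronic energy between the minima at the two ends of the path at ωB97M-V/def2-TZVP//B3LYP-D3(BJ)/def2-SVP in the gas phase. The calculation also holds a reaction energy that comes to -35.7 kcal/mol in electronic energy between the minima at the two ends of the path at B3LYP-D3(BJ)/def2-SVP in the gas phase. Beside these stands a reaction energy that comes to -43.0 kcal/mol in electronic energy between the separate, relaxed molecules of the two sides at ωB97M-V/def2-TZVP//B3LYP-D3(BJ)/def2-SVP in the gas phase. The blind forecast of -36.0 kcal/mol for the reaction energy in electronic energy between the separate, relaxed molecules of the two sides at ωB97M-V/def2-TZVP//B3LYP-D3(BJ)/def2-SVP in the gas phase was 7.0 kcal/mol too high.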